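The forecaster had before it only the drawn structures, the bonds that change, the method and the medium; no geometry of a saddle point, no energy and no bond order was available to it. The reactant is `[H]/N=[C:4]([C:2](=O)O)\[C:7](N)=[CH:8]/C` and the product is `C[CH:8]([C:2](=O)O)[C:7](N)=[C:4]=N`. In the reactant the carboxyl carbon C2 is attached to the imine carbon C4, and the chain continues through C7, which bears the amino group, to C8, which bears a methyl group. In the product C2 is attached to C8. Hence C2-C4 breaks and C2-C8 forms, while C4 ends as the middle carbon between C7 and the nitrogen. The reacting atoms C2, C4, C7 and C8 form a ring of four atoms at the transition state.

The forecaster reasoned that this is a shift of a carbon group from one end of a three-carbon unit to the other, with C2 bridging both ends in the course of the move. It thought that a thermal shift of this kind should be electronically unfavourable, so that the barrier would be high compared with a rotation or a tautomerisation. The forecaster argued that the amino group on C7 could feed some charge into the chain and that the carboxyl group could take some up, and it expected this to ease the climb only in part. The forecaster assumed that the product would give up the conjugation of the reactant and would therefore lie above it. From that the forecaster inferred that the transition state should look like the product. It expected the breaking bond to be stretched a long way already, and it expected the forming bond to be the shorter of the two.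

The geometry comes before anything else. At its starting point the optimised path has C2-C4 measuring 1.51 Å at the reactant end of the path. The saddle point then shows C2-C4 measuring 1.74 Å at the transition state. On this distance, the forecast of 2.20 Å for C2-C4 is 0.46 Å longer than the calculated value. The other bond to C2 is found as C2-C8 measuring 1.76 Å, and the path closes with C2-C8 measuring 1.53 Å at the product end of the path. The blind forecast of 2.05 Å for C2-C8 at the transition state is 0.29 Å longer than the calculated value. The structure is characterised by a single imaginary frequency of 873i cm-1, and of the stretching of the two forming and breaking bonds in the imaginary mode, C2-C4 makes up 53%.

How far each bond has come is a question of bond orders; by bond order is meant the Wiberg bond order in the IAO basis, by charge the IAO charge, at B3LYP-D3(BJ)/def2-SVP. By this count C2-C8 has made 68% of its change in bond order at the transition state, whereas C2-C4 has made 33% of its change in bond order. Over both bonds, on average the two forming and breaking bonds stand at 51% of their change in bond order. As to where the saddle point lies on the path, the blind forecast that the transition state would be late does not hold: the transition state is central.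

There remains the height of the saddle point. A convention is needed here: unless something else is named, an energy here is an electronic energy at ωB97M-V/def2-TZVP on geometries from B3LYP-D3(BJ)/def2-SVP in the gas phase, and a barrier is counted from the minimum at the reactant end of the path. The two ends of the path are separated by a reaction energy in electronic energy between the minima at the two ends of the path at ωB97M-V/def2-TZVP//B3LYP-D3(BJ)/def2-SVP in the gas phase that comes to 8.7 kcal/mol. Two further functionals were applied to the same geometries, and the one used for the optimisation yields a barrier in electronic energy above the minimum at the reactant end of the path at B3LYP-D3(BJ)/def2-SVP in the gas phase that comes to 76.6 kcal/mol. A second functional leads to a barrier in electronic energy above the minimum at the reactant end of the path at M06-2X/def2-TZVP//B3LYP-D3(BJ)/def2-SVP in the gas phase that comes to 74.5 kcal/mol. The reference functional of this discussion arrives at a barrier in electronic energy above the minimum at the reactant end of the path at ωB97M-V/def2-TZVP//B3LYP-D3(BJ)/def2-SVP in the gas phase that comes to 73.7 kcal/mol. For this quantity, the blind forecast of 45.0 kcal/mol for the barrier in electronic energy above the minimum at the reactant end of the path at ωB97M-V/def2-TZVP//B3LYP-D3(BJ)/def2-SVP in the gas phase lies 28.7 kcal/mol under the calculated value.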